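In `CO[C:2](=O)[C@@:8]1(C)[CH:1]=[CH:9][CH:7]=[C:4]1OC>>CO[C:2](=O)[C@@:4]1(OC)[C:8](C)=[CH:1][CH:9]=[CH:7]1`, the left-hand ring carbon C8 carries a methyl group and an ester group, whose carbonyl carbon is C2. Its ring neighbour C4 carries a methoxy group. Around the rest of the ring, C1, C9 and C7 each carry one hydrogen on both sides of the arrow. On the right, C4 holds both the methoxy group and the ester group, and C8 holds the methyl group alone.

Which bonds must change? C2-C8 breaks and C2-C4 forms. The ester group ends on the neighbouring ring carbon, and the five-membered ring stays closed.

What happens to the double bonds of the ring? C8-C1 rises to a double bond and C7-C9 rises to a double bond; C4-C7 drops to a single bond and C9-C1 drops to a single bond.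

As drawn, from left to right, this step is a [1,5]-sigmatropic shift of an acyl group around a cyclopentadiene ring.

Where was the saddle point of this step located? The saddle point and the minima on both sides were optimised at B3LYP-D3(BJ)/def2-SVP, and every other level in this text is a single point on those geometries. Two questions stay open: how high is the barrier, and what number does each level give for it?

For everything that comes now, the level is B3LYP-D3(BJ)/def2-SVP in the gas phase, the energies are given in electronic energy and a barrier is counted from the reactant at its lowest located minimum, unless something else is named.

How high is the barrier, then? The calculation finds a barrier of 34.0 kcal/mol at B3LYP-D3(BJ)/def2-SVP in the gas phase, in electronic energy, above the reactant at its lowest located minimum. Alongside it stands a 9.1 kcal/mol reaction energy at B3LYP-D3(BJ)/def2-SVP in the gas phase, in electronic energy, between the reactant and the product, each at its lowest located minimum.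

What does the dispersion term contribute? With that term taken off, the step has a barrier of 34.2 kcal/mol at B3LYP/def2-SVP//B3LYP-D3(BJ)/def2-SVP in the gas phase, in electronic energy, above the reactant at its lowest located minimum. Beside this barrier comes a 9.5 kcal/mol reaction energy at B3LYP/def2-SVP//B3LYP-D3(BJ)/def2-SVP in the gas phase, in electronic energy, between the reactant and the product, each at its lowest located minimum. At B3LYP-D3(BJ)/def2-SVP, in electronic energy, the D3(BJ) dispersion term moves the barrier, counted from the reactant at its lowest located minimum, by 0.2 kcal/mol: the two values count as about the same.

What does a different functional give, in the first of two basis sets? In the calculation, the step now has a barrier of 34.1 kcal/mol at M06-2X/6-31G(d)//B3LYP-D3(BJ)/def2-SVP in the gas phase, in electronic energy, above the reactant at its lowest located minimum. The two ends of the step are separated by an 8.5 kcal/mol reaction energy at M06-2X/6-31G(d)//B3LYP-D3(BJ)/def2-SVP in the gas phase, in electronic energy, between the reactant and the product, each at its lowest located minimum. In electronic energy in the gas phase, the change from B3LYP-D3(BJ)/def2-SVP to M06-2X/6-31G(d)//B3LYP-D3(BJ)/def2-SVP moves the barrier, counted from the reactant at its lowest located minimum, by 0.1 kcal/mol: the two values count as about the same.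

And with the other basis set, M06-2X/6-311+G(d,p)? Computed there, the step shows a barrier of 34.7 kcal/mol at M06-2X/6-311+G(d,p)//B3LYP-D3(BJ)/def2-SVP in the gas phase, in electronic energy, above the reactant at its lowest located minimum. Its companion is an 8.9 kcal/mol reaction energy at M06-2X/6-311+G(d,p)//B3LYP-D3(BJ)/def2-SVP in the gas phase, in electronic energy, between the reactant and the product, each at its lowest located minimum. In electronic energy in the gas phase, the change from B3LYP-D3(BJ)/def2-SVP to M06-2X/6-311+G(d,p)//B3LYP-D3(BJ)/def2-SVP moves the barrier, counted from the reactant at its lowest located minimum, by 0.7 kcal/mol: the two values count as about the same.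

One functional remains, in PBE0-D3(BJ)/def2-SVP. What stands there for the same saddle point? This last single point yields a barrier of 33.0 kcal/mol at PBE0-D3(BJ)/def2-SVP//B3LYP-D3(BJ)/def2-SVP in the gas phase, in electronic energy, above the reactant at its lowest located minimum. For the whole step it yields a 9.8 kcal/mol reaction energy at PBE0-D3(BJ)/def2-SVP//B3LYP-D3(BJ)/def2-SVP in the gas phase, in electronic energy, between the reactant and the product, each at its lowest located minimum.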